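`Fc1ccc([C:4]#[N+:1][O-:5])cc1.C[C:6]#[CH:7]>>C[c:6]1[c:4](-c2ccc(F)cc2)[n:1][o:5][cH:7]1`

`Fc1ccc([C:4]#[N+:1][O-:5])cc1.CCO[C:6]#[CH:7]>>CCO[c:6]1[c:4](-c2ccc(F)cc2)[n:1][o:5][cH:7]1`

The pair shown is made of two reactions of a single class: each time, from left to right as drawn, a 1,3-dipolar cycloaddition of a nitrile oxide to an alkyne.

The single change: C6 carries a methyl group in the methyl member and an ethoxy group in the ethoxy member. Left-hand side, each time: two separate molecules. One is the nitrile oxide, with a fluorophenyl ring on C4, C4 triple-bonded to N1, and N1 bonded to O5; N1 has a formal plus charge, O5 a formal minus charge. The other is the alkyne, with C6 triple-bonded to C7 and a hydrogen on C7. Right-hand side, each time: one molecule, with a ring of five atoms running C4, N1, O5, C7, C6. Two bonds are new there: C4-C6 forms and O5-C7 forms, and these close the ring. No bond is drawn as broken outright. C4-N1 and C6-C7 are gone as triple bonds, and both stand in the ring. The formal charges on N1 and O5 are gone too. Where the group sits: on the left, directly on C6, an alkyne carbon whose bonds change. On the right, still directly on C6, now a ring atom bonded to C4 and C7. In the methyl member the group's carbon is the atom attached to C6; in the ethoxy member the group's oxygen is, and the ethyl part hangs on that oxygen.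

Reactants and products keep the structures optimised at B3LYP-D3(BJ)/def2-SVP, at whichever level their energy is computed; lower means more negative or less positive, and a lower member is named only where the two differ by more than 1.0 kcal/mol; gas phase and electronic energy are common to the four reaction energies; one definition serves both members: right-hand side less left-hand side, taken between the separate, relaxed molecules of the two sides.

At B3LYP/def2-SVP, -71.6 kcal/mol is computed as the reaction energy of the methyl member, -78.7 kcal/mol as that of the ethoxy member; the ethoxy member's reaction energy is the lower of the two, by 7.1 kcal/mol.

For the reaction energy at B3LYP-D3(BJ)/def2-SVP the calculation returns -78.0 kcal/mol for the methyl member and -84.7 kcal/mol for the ethoxy member: a difference of 6.7 kcal/mol, and the ethoxy member lies lower.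

Run the ethoxy member's reaction forwards and the methyl member's backwards, on paper: the energy of that exchange is the ethoxy member's reaction energy less the methyl member's.

Putting B3LYP-D3(BJ)/def2-SVP in place of B3LYP/def2-SVP shifts the methyl member's reaction energy by -6.4 kcal/mol and the ethoxy member's by -6.0 kcal/mol; the difference between the two changes by 0.4 kcal/mol, from -7.1 kcal/mol to -6.7 kcal/mol.

In this class, where 245 pairs of 172 reactions are counted, this change of level shifts a reaction energy by 6.4 kcal/mol and the difference within a pair by 0.4 kcal/mol, median sizes; in eight pairs out of ten the difference changes by at most 0.9 kcal/mol; ranking is possible at B3LYP/def2-SVP for 162 pairs: at B3LYP-D3(BJ)/def2-SVP the ranking comes out the same in 144, opposite in none, too close to call in 18; this pair was itself counted for the class.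

Looking ahead to the next pair of this class, take the difference as it stands at B3LYP/def2-SVP and use that value at B3LYP-D3(BJ)/def2-SVP: eight pairs out of ten stay within 0.9 kcal/mol; in 144 of the 162 ranked pairs the lower member stays the same; for a single reaction energy the median shift is 6.4 kcal/mol: at least twice a difference's 0.4 kcal/mol; the counts compare one setting with the other and give no verdict on either level.

This pair's own difference changes by 0.4 kcal/mol between the two settings, within the rule's 0.9 kcal/mol; the ranking is the same both times: the ethoxy member lies lower at B3LYP/def2-SVP and at B3LYP-D3(BJ)/def2-SVP.

How often such an estimate holds was counted on some computed cases of the class; for further cases it may hold less often.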